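`C[n:9]1[n:1][n:2][c:7](CCc2ccccc2)[n:3]1`

You have C7-N2 and N9-N1 to break in `C[n:9]1[n:1][n:2][c:7](CCc2ccccc2)[n:3]1>>C[N-:9][N+:3]#[C:7]CCc1ccccc1.[N:1]#[N:2]`, and no bond to make between atoms that were apart. The step drawn here, read from left to right, is a loss of dinitrogen from a 2-substituted tetrazole to a nitrile imine. What is the molecule on the left? It is a five-membered ring of four nitrogens and one carbon. Start at the methyl group: it stands on N9, and N9 is bonded to N1 and N3. N1 is bonded to N2, N2 to C7, and C7 to N3. C7 also carries a two-carbon chain that ends in a phenyl ring. Neither N1 nor N2 carries a substituent on either side of the arrow. What do you find on the right? Two molecules. The small one is dinitrogen, made of N1 and N2 alone, and you draw a triple bond between them. The other is an open chain: the methyl group on N9, then N3, then C7, then the two-carbon chain with its phenyl ring. How is C7-N3 drawn in that chain? As a triple bond. And where are the charges? You write a formal negative charge on N9 and a formal positive charge on N3, while the reactant has none drawn. The two levels differ in how the energy is computed, not in the structures: the geometries are those of B3LYP-D3(BJ)/def2-SVP; by reaction energy is meant the difference between the separate, relaxed molecules of the two sides; all energies are electronic energies in the gas phase. At B3LYP-D3(BJ)/def2-SVP this step's reaction energy is 26.8 kcal/mol; at B3LYP-D3(BJ)/def2-TZVP it is 19.9 kcal/mol: the reaction energy shifts by -6.9 kcal/mol. Within the class, over 274 counted steps, the median shift is -7.1 kcal/mol and eight of ten fall between -7.6 kcal/mol and -6.4 kcal/mol; among those counted, this step lies inside that span. Given a further step of the class, take 7.1 kcal/mol off its reaction energy at B3LYP-D3(BJ)/def2-SVP to estimate the one at B3LYP-D3(BJ)/def2-TZVP, with a margin of 0.7 kcal/mol (how far that span reaches from its median); it is the shift's spread that the margin measures: how near either level comes to the true value is another matter. Applied to this step, the rule turns 26.8 kcal/mol into 19.7 kcal/mol (less 7.1 kcal/mol); at B3LYP-D3(BJ)/def2-TZVP the calculation gives 19.9 kcal/mol, a gap of 0.2 kcal/mol, inside the margin.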